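A hydroxyl group on one carbon and an aldehyde group on another are the reacting groups in `[CH3:7][OH:6].C[C@H](Br)[CH:8]=[O:4]>>[CH2:7]=[O:6].C[C@H](Br)[CH2:8][OH:4]`. As drawn, from left to right, this step is an uncatalysed transfer of two hydrogens from an alcohol to a carbonyl group. The alcohol is methanol, `[CH3:7][OH:6]`: its carbon C7 bears three hydrogens, H7 among them, and the oxygen O6, which carries H6. The carbonyl partner is an aldehyde, `C[C@H](Br)[CH:8]=[O:4]`: its carbon C8 is double-bonded to O4, carries one hydrogen and is joined to a stereogenic carbon that bears bromine and a methyl group. H7 passes from C7 to C8: H7-C7 breaks and H7-C8 forms. H6 passes from O6 to O4: O6-H6 breaks and H6-O4 forms. C7-O6 rises to a double bond, and C8-O4 drops to a single bond. The products are formaldehyde, `C=O`, and the alcohol `C[C@H](Br)CO`. The geometries are those optimised in the gas phase, and a solvent model enters by single-point energies on them; the level is B3LYP-D3(BJ)/def2-SVP throughout, and the kind of energy is electronic; the zero of every barrier is the separated molecules. This step's barrier stands at 23.3 kcal/mol in a conductor-like polarizable continuum model of acetonitrile and at 22.3 kcal/mol in the SMD (solvation model based on density) continuum model of acetonitrile; the shift with the change of model is -1.0 kcal/mol. With 249 steps of this class counted, the shifts centre on a median of -0.8 kcal/mol, with eight of ten inside -1.0 kcal/mol to -0.5 kcal/mol; this step belongs to those counted and lies at the lower edge of that span. If a further step of this class is in question, take 0.8 kcal/mol off its barrier in the conductor-like model of acetonitrile to estimate the one in the SMD model of acetonitrile; the margin on that is 0.3 kcal/mol, the farthest that the span runs from its median; what the margin covers is the shift's spread among the counted steps, not a model's error. Carried out on this step, the rule gives 23.3 kcal/mol less 0.8 kcal/mol, that is 22.5 kcal/mol, beside 22.3 kcal/mol computed in the SMD model of acetonitrile; the two lie 0.2 kcal/mol apart, inside the margin; with nothing taken off the gap would be 1.0 kcal/mol. On the same geometries the more reliable ωB97M-V/def2-TZVP puts this step's gas-phase barrier 8.1 kcal/mol higher than B3LYP-D3(BJ)/def2-SVP does.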